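Two molecules meet in all four reactions, and the one that never changes is the nitrone `C=C/[CH:6]=[N+:8](/C)[O-:2]`. Its carbon C6 carries a vinyl group and one hydrogen and is double-bonded to N8. N8 bears the methyl group and a formal positive charge, and it is also joined to O2, which bears the formal negative charge. The other molecule is a terminal alkyne, here in one of its forms, `C1COC([C:9]#[CH:4])O1`: C4 carries a hydrogen, and C9 carries the group that varies.

What happens to these atoms? Drawn whole, the reaction is `C=C/[CH:6]=[N+:8](/C)[O-:2].C1COC([C:9]#[CH:4])O1>>C=C[C@H:6]1[N:8](C)[O:2][CH:4]=[C:9]1C1OCCO1`. Two bonds form, C6-C9 and O2-C4, and the reacting atoms make up a ring of five atoms at the transition state. C6-N8 drops to a single bond, and C4-C9 drops from a triple to a double bond. Each product holds a five-membered ring of the kind in `C=C[C@@H:6]1[C:9](C2OCCO2)=[CH:4][O:2][N:8]1C`, with the vinyl group on C6 and the varied group on C9.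

What differs from member to member? Only the group on C9, the carbon that takes up the new bond to C6. In `[CH:4]#[C:9]C1OCCO1` C9 is joined to a ring carbon bearing two oxygens. In `[CH:4]#[C:9]CC#N` a methylene stands between C9 and the cyano group. In `[CH:4]#[C:9]C(F)F` C9 is joined to a carbon with two fluorines and one hydrogen. In `[CH:4]#[C:9]c1ccco1` C9 is joined to a carbon of a five-membered ring, next to the ring oxygen. Two of the groups hold a ring directly on C9, and the other two are open chains.

What should that group do to the barrier? The forecaster reasoned that this nitrone would be a fairly electron-rich dipole and that a group lowering the alkyne's empty orbital would lower the barrier. It thought that a group could also get in the way at C9. The forecaster expected the lowest barrier for the difluoromethyl member, since two fluorines on one small group should make that alkyne the most activated. The 2-furyl member should come second, since conjugation with the triple bond should lower the empty orbital and its flat ring should offer little hindrance. The cyanomethyl member should come third, since its cyano group would pull only through a methylene and would bring no conjugation. The 1,3-dioxolan-2-yl member should have the highest barrier, since the forecaster judged its ring on C9 to be the largest group at the bond-forming site.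

For the energies, here the level is ωB97M-V/def2-TZVP//B3LYP-D3(BJ)/def2-SVP in the gas phase, energies are told in electronic energy and a barrier is measured from the complex of the two partners, save where something else is named. How high do the four barriers stand? The blind forecast that the barriers would rise in the order the difluoromethyl member, the 2-furyl member, the cyanomethyl member and the 1,3-dioxolan-2-yl member does not hold: in rising order of the barrier in electronic energy above the complex of the two partners at ωB97M-V/def2-TZVP//B3LYP-D3(BJ)/def2-SVP in the gas phase: the difluoromethyl member, 16.2 kcal/mol; the 2-furyl member, 17.6 kcal/mol, and the 1,3-dioxolan-2-yl member, 18.4 kcal/mol, about the same; the cyanomethyl member, 19.6 kcal/mol. The spread comes to a range of 3.4 kcal/mol between the lowest and the highest value of the barrier in electronic energy above the complex of the two partners at ωB97M-V/def2-TZVP//B3LYP-D3(BJ)/def2-SVP in the gas phase in the series.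

Now the reaction energies. Ring closure comes with a reaction energy of -41.6 kcal/mol in electronic energy between the minima at the two ends of the path at ωB97M-V/def2-TZVP//B3LYP-D3(BJ)/def2-SVP in the gas phase for the 1,3-dioxolan-2-yl member. Then comes a reaction energy of -40.4 kcal/mol in electronic energy between the minima at the two ends of the path at ωB97M-V/def2-TZVP//B3LYP-D3(BJ)/def2-SVP in the gas phase for the cyanomethyl member. Next stands a reaction energy of -44.2 kcal/mol in electronic energy between the minima at the two ends of the path at ωB97M-V/def2-TZVP//B3LYP-D3(BJ)/def2-SVP in the gas phase for the difluoromethyl member. The calculation gives a reaction energy of -40.6 kcal/mol in electronic energy between the minima at the two ends of the path at ωB97M-V/def2-TZVP//B3LYP-D3(BJ)/def2-SVP in the gas phase for the 2-furyl member. Does the reaction energy go along with the barrier here?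

Among the four members, in every pair that differs in both, the lower barrier in electronic energy above the complex of the two partners at ωB97M-V/def2-TZVP//B3LYP-D3(BJ)/def2-SVP in the gas phase goes with the lower reaction energy between the minima at the two ends of the path; in one further pair the barrier differs though the reaction energy does not.

Now the transition states. The optimised structures show lengths of 2.22 Å for C6-C9 and 2.00 Å for O2-C4 at the transition state of the 1,3-dioxolan-2-yl member, next to lengths of 2.24 Å for C6-C9 and 1.98 Å for O2-C4 at the transition state of the cyanomethyl member. The remaining two paths have lengths of 2.26 Å for C6-C9 and 1.97 Å for O2-C4 at the transition state of the difluoromethyl member and lengths of 2.28 Å for C6-C9 and 1.96 Å for O2-C4 at the transition state of the 2-furyl member.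

How far have the new bonds come at these points? For the bond changes, the bond orders are of Wiberg's kind, in the IAO basis, at B3LYP-D3(BJ)/def2-SVP. On average the two forming bonds stand at 33% of their change in bond order at the transition state of the 1,3-dioxolan-2-yl member, and on average the two forming bonds stand at 34% of their change in bond order at the transition state of the cyanomethyl member. On average the two forming bonds stand at 32% of their change in bond order at the transition state of the difluoromethyl member, and on average the two forming bonds stand at 33% of their change in bond order at the transition state of the 2-furyl member. The transition state is early in all four members.

How evenly do the two bonds change? The calculation reports a synchronicity of 0.96 at the transition state of the 1,3-dioxolan-2-yl member and a synchronicity of 0.95 at the transition state of the cyanomethyl member. The remaining paths have a synchronicity of 0.92 at the transition state of the difluoromethyl member and a synchronicity of 0.90 at the transition state of the 2-furyl member. Two members can be read bond by bond: O2-C4 and C6-C9 are about equally far along at the transition state of the cyanomethyl member, and O2-C4 and C6-C9 are about equally far along at the transition state of the 1,3-dioxolan-2-yl member.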